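`C/[N:8]=[C:5](\c1ccc(C2CC2)cc1)[N:7]=[N+:4]=[N-:3]`

Bonds to make and break, by label: N8-N3 has to be made, and the drawing asks for the breaking of none, as the reaction shows: `C/[N:8]=[C:5](\c1ccc(C2CC2)cc1)[N:7]=[N+:4]=[N-:3]>>C[n:8]1[c:5](-c2ccc(C3CC3)cc2)[n:7][n:4][n:3]1`. As drawn, from left to right, this step is an azide-tetrazole ring closure.

On the left stands one neutral molecule, an imidoyl azide. Its central carbon is C5, double-bonded to N8 and single-bonded to N7, and N7 opens the azide chain, which runs on through N4 to the terminal nitrogen N3. That chain is drawn with formal charges, plus on N4 and minus on N3. N8 carries a methyl group, C5 carries a para-cyclopropylphenyl group, and N3 carries nothing but its link to N4.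

On the right stands one neutral molecule as well, a tetrazole. Its ring is five-membered, with four nitrogens and one carbon. The new bond N8-N3 joins the terminal azide nitrogen to the imine nitrogen, and with it the chain closes on itself. The ring is drawn with delocalised bonds, so write it out once with localised ones. Written that way, C5-N7 gains double-bond character. N8-C5 drops to a single bond, and so does N7-N4. The two formal charges of the azide are gone from the product. N8 is now a ring nitrogen bearing the methyl group, and the para-cyclopropylphenyl group sits on the ring carbon C5.

Both reaction energies are differences between the reactant and the product, each at its lowest located minimum, product side less reactant side; in this class one molecule becomes another; a single level serves throughout, B3LYP-D3(BJ)/def2-SVP in the gas phase, for geometries and harmonic frequencies too. This step's reaction energy: -18.3 kcal/mol in electronic energy, -16.5 kcal/mol with zero-point energy; the correction is +1.8 kcal/mol. Zero-point energy is what vibrations hold even at absolute zero; no molecule is gained or lost here, so the correction reflects stiffer or softer vibrations, not more or fewer of them. For the 14,077 computed steps of whatever class in which one molecule becomes another, the largest with 26 non-hydrogen atoms, the corrections have their median at 0.0 kcal/mol; -0.9 kcal/mol to +1.8 kcal/mol holds four in five; so a step of no known class is estimated by its electronic reaction energy unchanged, with 1.8 kcal/mol as the margin. +1.0 kcal/mol is the median correction of 401 counted steps of this one class; four in five of them lie from +0.9 kcal/mol to +1.7 kcal/mol; this step lies over that range. Knowing the class sharpens the estimate: add 1.0 kcal/mol to the electronic reaction energy of a further step to reach the one with zero-point energy, margin 0.7 kcal/mol, as far as that range reaches from the median; neither margin says how accurate a reaction energy is at this level: each measures the spread of the correction. Worked on this step, the rule by the count of molecules keeps -18.3 kcal/mol; computed: -16.5 kcal/mol; 1.8 kcal/mol apart, inside the count's margin of 1.8 kcal/mol. The class's rule, worked likewise: -18.3 kcal/mol plus 1.0 kcal/mol gives -17.3 kcal/mol, 0.8 kcal/mol from the computed -16.5 kcal/mol, outside the class's margin of 0.7 kcal/mol; the nearer estimate is the class's.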